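Which bonds have to be made and broken in `C[C:9]1=[CH:5][CH:6]=[C:3](C2CC2)[CH2:2][S:8](=O)(=O)[CH2:10]1>>C[C:9](/[CH:5]=[CH:6]\[C:3](C1CC1)=[CH2:2])=[CH2:10].O=[S:8]=O`? C2-S8 and C10-S8 break, and no bond forms between atoms that were apart. As drawn, from left to right, this step is a cheletropic loss of sulfur dioxide from a 2,7-dihydrothiepine 1,1-dioxide to a hexa-1,3,5-triene whose middle double bond is cis along the chain.

What does the reactant hold at these atoms? S8 bears two oxygen atoms and stands in a seven-membered ring between the methylene carbons C2 and C10. C3, the ring neighbour of C2, carries a cyclopropyl group, and C9, the ring neighbour of C10, carries a methyl group. C3-C6 and C5-C9 are the two double bonds of the ring, and the single bond C5-C6 joins them.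

What is new in the products? S8 departs with both its oxygen atoms as sulfur dioxide, a molecule of its own. An open chain of six carbons now runs from C2 to C10. C2-C3, C5-C6 and C9-C10 each rises to a double bond, and C3-C6 and C5-C9 each drops to a single bond. C2 and C10 are methylene ends, each bonded to one carbon.

Geometries from B3LYP-D3(BJ)/def2-SVP; on them electronic energies in the gas phase, barriers from the reactant at its lowest located minimum. Between B3LYP/def2-SVP and B3LYP-D3(BJ)/def2-SVP this step's barrier moves by +2.0 kcal/mol: from 20.8 kcal/mol to 22.8 kcal/mol. Eight of ten of the 109 steps of its class computed alike show a move between +0.8 kcal/mol and +1.8 kcal/mol, with a median of +1.6 kcal/mol: this step lies over the upper end of that span. Take the barrier at B3LYP/def2-SVP of a next step computed alike and add the median of its class; the barrier at B3LYP-D3(BJ)/def2-SVP should lie within 0.8 kcal/mol of that: the sum lay that near in eight of ten or more of the steps counted. Taken as it is, this step's barrier at B3LYP/def2-SVP misses the one at B3LYP-D3(BJ)/def2-SVP by 2.0 kcal/mol; the class's median added gives a sum of 22.4 kcal/mol, 0.4 kcal/mol away: within the allowance; the allowance is the longer of the span's two sides from the median, so a step beyond the end nearer the median can still lie within the allowance. This step does not belong to the 109 steps counted. With the geometries unchanged, a better level, ωB97M-V/def2-TZVP, gives this step a barrier of 39.1 kcal/mol.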